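`O=[C:2]=[CH2:6].C[Si](C)(C)[C:5]#[CH:3]>>C[Si](C)(C)[C:5]1=[CH:3][CH2:6][C:2]1=O`

`O=[C:2]=[CH2:6].N#C[C:5]#[CH:3]>>N#C[C:5]1=[CH:3][CH2:6][C:2]1=O`

The two reactions shown share their class: either one, taken from left to right as drawn, is a [2+2] cycloaddition of a ketene with an alkyne to a cyclobutenone.

The single change between the two structures is one group: the trimethylsilyl member carries a trimethylsilyl group where the cyano member carries a cyano group. On the left-hand side of each reaction stand two separate molecules, ketene and a terminal alkyne. The ketene holds C2 and C6, and the alkyne holds C5 and C3. On the right-hand side stands one molecule, a four-membered ring that contains a ketone. This right-hand side has two bonds that the left-hand side does not have: C6-C3 forms and C2-C5 forms. The double bond C6-C2 drops to a single bond, and the triple bond C5-C3 drops to a double bond. On both sides the changed group stands on C5, directly on an atom whose bonds change.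

Both reaction energies are defined alike: the difference between the separate, relaxed molecules of the two sides, with the left-hand side subtracted; neither the kind of energy nor the medium changes: each number is an electronic reaction energy in the gas phase; two reaction energies within 1.0 kcal/mol of each other are too close to call; otherwise the more negative one is named as the lower; reactants and products keep the structures optimised at B3LYP-D3(BJ)/def2-SVP, at whichever level their energy is computed.

The trimethylsilyl member's reaction energy at M06-2X/def2-TZVP amounts to -28.8 kcal/mol, the cyano member's to -35.7 kcal/mol, so that the cyano member lies 6.9 kcal/mol lower.

Taken at ωB97M-V/def2-TZVP, the reaction energy is -31.4 kcal/mol in the trimethylsilyl member's case and -38.9 kcal/mol in the cyano member's; the two differ by 7.5 kcal/mol, with the cyano member the lower.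

The difference, the cyano member's reaction energy less the trimethylsilyl member's, is what a formal exchange would cost or give: the cyano member's reaction forwards together with the trimethylsilyl member's backwards.

The shifts from M06-2X/def2-TZVP to ωB97M-V/def2-TZVP are -2.6 kcal/mol (the trimethylsilyl member) and -3.2 kcal/mol (the cyano member); with its sign, the difference is -6.9 kcal/mol before and -7.5 kcal/mol after the change, 0.6 kcal/mol apart.

Within the class (63 counted pairs from 55 reactions), by size, reaction energies shift by 3.7 kcal/mol in the median and differences change by 0.3 kcal/mol; eight in ten differences change by no more than 0.6 kcal/mol; of 58 pairs with a lower member at M06-2X/def2-TZVP, that member is still the lower at ωB97M-V/def2-TZVP in 55, the other one in none, and the call is too close in 3; this pair is part of that count.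

For one more pair from the class, carry the difference at M06-2X/def2-TZVP over unchanged; eight times out of ten the difference at ωB97M-V/def2-TZVP lies within 0.6 kcal/mol of that; the ranking is kept in 55 of 58 ranked pairs; one reaction energy alone shifts by 3.7 kcal/mol in the median, at least double the 0.3 kcal/mol of a difference; agreement between the two settings is counted; the accuracy of either level is a separate matter.

Held against that rule, this pair's difference changes by 0.6 kcal/mol, within the rule's 0.6 kcal/mol; at M06-2X/def2-TZVP as at ωB97M-V/def2-TZVP, the lower reaction energy belongs to the cyano member.

How often such an estimate holds was counted on some computed cases of the class; for further cases it may hold less often.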